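`Clc1ccc([C:7]([CH:5]=[C:4]=[O:9])=[O:10])cc1.C[C:6](C(F)(F)F)=[O:2]`

When the 4-chlorophenyl group on C7 is replaced by an ethoxycarbonyl group, what happens to the barrier for closing the ring with the fluorinated ketone?

Let us begin with the drawing, here for the 4-chlorophenyl member: `Clc1ccc([C:7]([CH:5]=[C:4]=[O:9])=[O:10])cc1.C[C:6](C(F)(F)F)=[O:2]>>C[C@@:6]1(C(F)(F)F)[O:10][C:7](c2ccc(Cl)cc2)=[CH:5][C:4](=[O:9])[O:2]1`. C7 carries the 4-chlorophenyl ring and the carbonyl oxygen O10. Its neighbour C5 is doubly bonded to the ketene carbon C4, and C4 is doubly bonded to O9. In the ketone, C6 carries a methyl group, a trifluoromethyl group and the carbonyl oxygen O2. The new bonds O10-C6 and C4-O2 form, C7-C5 rises to a double bond, and O10-C7, C5-C4 and C6-O2 each drop to a single bond. The product as drawn holds a six-membered ring.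

The second member has the same ketone and this partner instead: `CCOC(=O)[C:7](=[O:10])[CH:5]=[C:4]=[O:9]`. The one change is the group on C7, and it sits directly on an atom whose bonds change.

From these structures one would expect the ester group to act as the stronger electron acceptor. The forecaster reasoned that this pull would make C4 more electrophilic. It pictured the attack of O2 on C4 as the decisive event, so the extra withdrawal should help. The forecaster argued that the aryl ring would stabilize the reactant by delocalization and would raise the barrier somewhat. The forecaster concluded that the ethoxycarbonyl member would have the lower barrier, and it judged the size of the gap as well.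

What follows is electronic energy at ωB97M-V/def2-TZVP on geometries from B3LYP-D3(BJ)/def2-SVP in the gas phase wherever nothing else is named, with each barrier counted from the separated molecules. Concerning the direction of the effect, the blind forecast that the ethoxycarbonyl member would have the lower barrier does not hold: the barrier in electronic energy above the separated molecules at ωB97M-V/def2-TZVP//B3LYP-D3(BJ)/def2-SVP in the gas phase for the 4-chlorophenyl member, 3.6 kcal/mol, is lower than that for the ethoxycarbonyl member, 5.7 kcal/mol. The blind forecast of 2.5 kcal/mol for the gap by which the ethoxycarbonyl member would lie below the other, both barriers taken in electronic energy above the separated molecules at ωB97M-V/def2-TZVP//B3LYP-D3(BJ)/def2-SVP in the gas phase, came out 4.6 kcal/mol too large. Set side by side, the barrier in electronic energy above the separated molecules at ωB97M-V/def2-TZVP//B3LYP-D3(BJ)/def2-SVP in the gas phase of the ethoxycarbonyl member lies 2.1 kcal/mol above that of the 4-chlorophenyl member. At the product end of the step, the reaction energy in electronic energy between the separate, relaxed molecules of the two sides at ωB97M-V/def2-TZVP//B3LYP-D3(BJ)/def2-SVP in the gas phase for the ethoxycarbonyl member, -27.5 kcal/mol, is higher than that for the 4-chlorophenyl member, -30.4 kcal/mol.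

Now to the transition states. By bond order is meant the Wiberg bond order in the IAO basis, at B3LYP-D3(BJ)/def2-SVP. The group on C7 stands one bond from O10. The bond to ask about then is O10-C6, the new link from that oxygen to the ketone carbon, and with it the progress of both new bonds. The two members are about the same in the O10-C6 distance, the share of its change in bond order that O10-C6 has made and the share of its change in bond order that C4-O2 has made, all at the transition state. Within the pair, C4-O2 and O10-C6 are about equally far along at the transition state of the 4-chlorophenyl member, and at the transition state of the ethoxycarbonyl member, C4-O2 and O10-C6 are about equally far along. The transition state is early in both members.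

Now set the two new bonds against each other in each member. For the 4-chlorophenyl member, O10-C6 at the transition state of the 4-chlorophenyl member, 2.11 Å, and C4-O2, 2.08 Å, are about the same. For the ethoxycarbonyl member, O10-C6 at the transition state of the ethoxycarbonyl member, 2.09 Å, is longer than C4-O2, 2.02 Å. Across the pair, the bond to compare is the one at the ketene carbon: C4-O2 at the transition state of the 4-chlorophenyl member, 2.08 Å, is longer than that bond at the transition state of the ethoxycarbonyl member, 2.02 Å.

Does the C4-O2 distance at the transition state go along with the barrier here?

In this pair the lower barrier in electronic energy above the separated molecules at ωB97M-V/def2-TZVP//B3LYP-D3(BJ)/def2-SVP in the gas phase goes with the longer C4-O2 distance at the transition state.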